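The step as drawn is `C[C:5]#[N+:8][N-:3]/[CH:9]=[N:2]/c1ccc(F)cc1>>C[c:5]1[n:8][n:3][cH:9][n:2]1-c1ccc(F)cc1`. On the left, C5 carries a methyl group and a triple bond to N8, and N8 bears a formal plus charge. N3, next to it, bears a formal minus charge and is joined to C9. C9 carries one hydrogen and a double bond to N2, and N2 carries the fluorophenyl group. On the right, the product holds a five-membered ring. C5 keeps its methyl group, N2 keeps its fluorophenyl group, and the new bond C5-N2 closes the ring.

As drawn, from left to right, this step is a ring closure of an N-imidoyl nitrile imine to a 4H-1,2,4-triazole.

How high is the barrier to this closure? Energies need a convention before that question has an answer. Unless something else is named, barriers are counted from the reactant at its lowest located minimum and given in electronic energy, in the gas phase, at ωB97M-V/def2-TZVP//B3LYP-D3(BJ)/def2-SVP. For the closure of C5-N2, the calculation finds a barrier that comes to 4.8 kcal/mol in electronic energy above the reactant at its lowest located minimum at ωB97M-V/def2-TZVP//B3LYP-D3(BJ)/def2-SVP in the gas phase.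

From where can that barrier be counted? This step starts from one molecule. The minimum at the reactant end of the path is a starting point of its own, and from it the count comes out as a barrier that comes to 4.8 kcal/mol in electronic energy above the minimum at the reactant end of the path at ωB97M-V/def2-TZVP//B3LYP-D3(BJ)/def2-SVP in the gas phase.

What do other levels give for the same geometries? Side by side, with the saddle point and the minima on both sides kept as optimised at B3LYP-D3(BJ)/def2-SVP, the barrier in electronic energy above the reactant at its lowest located minimum in the gas phase comes to 6.2 kcal/mol at B3LYP-D3(BJ)/def2-SVP, 6.5 kcal/mol at M06-2X/6-31G(d), 6.1 kcal/mol at ωB97X-D/def2-SVP and 4.8 kcal/mol at ωB97M-V/def2-TZVP.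

How far do two of these values move against the level of the geometry itself? For the first comparison, going from B3LYP-D3(BJ)/def2-SVP to M06-2X/6-31G(d)//B3LYP-D3(BJ)/def2-SVP, in electronic energy in the gas phase, moves the barrier, counted from the reactant at its lowest located minimum, by 0.3 kcal/mol: the two values count as about the same. For the second, going from B3LYP-D3(BJ)/def2-SVP to ωB97X-D/def2-SVP//B3LYP-D3(BJ)/def2-SVP, in electronic energy in the gas phase, moves the barrier, counted from the reactant at its lowest located minimum, by 0.1 kcal/mol: the two values count as about the same.

What does a surrounding continuum do to the barrier? Taking one solvent first, the barrier, counted from the reactant at its lowest located minimum, moves by 0.8 kcal/mol on the way from the gas phase into a conductor-like polarizable continuum model of acetonitrile, at B3LYP-D3(BJ)/def2-SVP, in electronic energy: the two values count as about the same. With a second model of that solvent, the barrier, counted from the reactant at its lowest located minimum, moves by 0.9 kcal/mol on the way from the gas phase into the SMD (solvation model based on density) continuum model of acetonitrile, at B3LYP-D3(BJ)/def2-SVP, in electronic energy: the two values count as about the same. The other solvent comes next, and the barrier, counted from the reactant at its lowest located minimum, moves by 0.4 kcal/mol on the way from the gas phase into a conductor-like polarizable continuum model of toluene, at B3LYP-D3(BJ)/def2-SVP, in electronic energy: the two values count as about the same. For its second model, the barrier, counted from the reactant at its lowest located minimum, moves by 0.6 kcal/mol on the way from the gas phase into the SMD (solvation model based on density) continuum model of toluene, at B3LYP-D3(BJ)/def2-SVP, in electronic energy: the two values count as about the same.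

Where does the step lead? It ends at the closed ring, `Cc1nncn1-c1ccc(F)cc1`. The step has a reaction energy that comes to -48.8 kcal/mol in electronic energy between the minima at the two ends of the path at B3LYP-D3(BJ)/def2-SVP in the gas phase. The step shows a reaction energy that comes to -56.8 kcal/mol in electronic energy between the minima at the two ends of the path at ωB97M-V/def2-TZVP//B3LYP-D3(BJ)/def2-SVP in the gas phase.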